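Student: How does this ether lose methane in one step, and how high is the climb?

Begin with what is drawn. The reactant `CC[C@H:4]([O:5][CH3:7])[CH3:3]` has a carbon, C4, that carries four things: an ethyl group, a hydrogen, the methyl carbon C3 and the oxygen O5. On the other side of O5 sits the methoxy carbon C7, and H7 is one of the hydrogens on it. The products are methane, `[CH4:3]`, and `CC[CH:4]=[O+:5][CH2-:7]`, in which O5 is drawn with a positive charge and C7 with a negative one. Reading one side against the other, C4-C3 breaks, C7-H7 breaks, and C3-H7 forms. C4-O5 rises to a double bond. The methyl group leaves C4 and takes a hydrogen from the carbon on the far side of the oxygen.

A forecaster who saw only these structures reasoned as follows. It thought that the methyl carbon, C4, the oxygen and the methoxy carbon would form a tight cyclic array with the hydrogen bridging. It reasoned that nothing on the methoxy carbon would make its hydrogen easy to give up. The ethyl group was expected to help the new double bond only slightly. The forecaster judged the charged product to be a high-energy species, so it expected a very high barrier. It also expected a late transition state. For the sequence, the forecaster thought that the bond from C4 to the methyl group would be the weak link. It expected that bond to stretch before the methyl carbon reached the hydrogen, and it expected the hydrogen transfer to come afterwards. The path should then run in two stages through one transition state.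

Now walk the computed path. Two conventions are needed: the level is B3LYP-D3(BJ)/def2-SVP in the gas phase and the energies are given in electronic energy, unless something else is named; a barrier is counted from the minimum at the reactant end of the path. Also, bond orders are Wiberg bond orders in the IAO basis.

Look at a point on the reactant side, and check where the methyl carbon stands relative to C4 and to H7: 26% into the stretch of the path in which the bonds change, the electronic energy at B3LYP-D3(BJ)/def2-SVP in the gas phase stands at 61.9 kcal/mol above the minimum at the reactant end of the path; C3-H7 is 1.96 Å long (bond order 0.05), C7-H7 is 1.09 Å long (0.90), C4-C3 is 2.24 Å long (0.78).

Where does the top lie? In the calculation, the transition state lies at 58% of the stretch of the path in which the bonds change. At the top, the path shows a barrier in electronic energy above the minimum at the reactant end of the path at B3LYP-D3(BJ)/def2-SVP in the gas phase that comes to 87.8 kcal/mol. A single-point energy on the same geometry yields a barrier in electronic energy above the minimum at the reactant end of the path at ωB97M-V/def2-TZVP//B3LYP-D3(BJ)/def2-SVP in the gas phase that comes to 95.3 kcal/mol. On the height, the blind forecast of 88.0 kcal/mol for the barrier in electronic energy above the minimum at the reactant end of the path at B3LYP-D3(BJ)/def2-SVP in the gas phase came out 0.2 kcal/mol too high, which counts as a hit. As to the place of the top on the path, the blind forecast that the transition state would be late does not hold: judged by how far the bond changes have come, the transition state is central.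

Next, watch how each of the three bonds moves through its change. For the carbon-carbon bond, C4-C3 reaches half of its change at 51% of the stretch of the path in which the bonds change. For the two bonds to the hydrogen, C3-H7 reaches half of its change at 57% of that stretch, and C7-H7 reaches half of its change at 57% of that stretch. The blind forecast that C4-C3 would change before C3-H7 along the path has the numbers leaning for it: they put C4-C3 ahead, though not by enough on every measure for a firm call. Regarding the shape of the path, the forecast that the path would run in two stages does not hold: the path has a single stage.

Finally, go to the product end and see where methane stands relative to the fragment it left: 100% into the stretch of the path in which the bonds change, the electronic energy at B3LYP-D3(BJ)/def2-SVP in the gas phase stands at 73.2 kcal/mol above the minimum at the reactant end of the path; C3-H7 is 1.10 Å long (bond order 0.91), C7-H7 is 2.00 Å long (0.06), C4-C3 is 2.71 Å long (0.05).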